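`C[N:1](O[C:2](O)=[O:3])[C:9]#N`

The bonds of this step change within four atoms, N1, C2, O3 and C9, and at the saddle point these reacting atoms form a ring of four. In the reactant `C[N:1](O[C:2](O)=[O:3])[C:9]#N` the nitrogen N1 carries a methyl group, the cyano carbon C9 and an oxygen that leads on to the carbonyl carbon C2. That carbon also bears a hydroxyl group and the doubly bonded oxygen O3. In the product `C[N:1]1O[C:2]1(O)[O:3][C:9]#N` the cyano group stands on O3. Two bonds form and one breaks: N1-C2 forms, C9-O3 forms, and N1-C9 breaks, while C2-O3 drops to a single bond. The new bond N1-C2 joins two atoms that already share an oxygen neighbour, so the product holds a ring of three members, made of nitrogen, oxygen and carbon.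

The saddle point and the minima on both sides of it were optimised at B3LYP-D3(BJ)/def2-SVP, and every other level is a single point on those structures. How high is the barrier of such a cyano shift, and by how much does its value differ between the levels applied? On the convention of the energies, barriers are counted from the minimum at the reactant end of the path; unless something else is named they are given in electronic energy, in the gas phase, at B3LYP-D3(BJ)/def2-SVP.

The shifts come before the barriers themselves. With the dispersion correction left out of the name of the level, going from B3LYP-D3(BJ)/def2-SVP to B3LYP/def2-SVP//B3LYP-D3(BJ)/def2-SVP, in electronic energy in the gas phase, moves the barrier, counted from the minimum at the reactant end of the path, by 0.5 kcal/mol, which counts as about the same. For the remaining level, going from B3LYP-D3(BJ)/def2-SVP to ωB97M-V/def2-TZVP//B3LYP-D3(BJ)/def2-SVP, in electronic energy in the gas phase, lowers the barrier, counted from the minimum at the reactant end of the path, by 2.7 kcal/mol.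

Now the barriers, in the same order of levels. The geometry's own level yields an 81.9 kcal/mol barrier in electronic energy above the minimum at the reactant end of the path at B3LYP-D3(BJ)/def2-SVP in the gas phase. The single point next in line comes out as an 82.4 kcal/mol barrier in electronic energy above the minimum at the reactant end of the path at B3LYP/def2-SVP//B3LYP-D3(BJ)/def2-SVP in the gas phase. The remaining single point has a 79.2 kcal/mol barrier in electronic energy above the minimum at the reactant end of the path at ωB97M-V/def2-TZVP//B3LYP-D3(BJ)/def2-SVP in the gas phase.

What separates the minima at the two ends of the path? The optimisation level finds a 39.5 kcal/mol reaction energy in electronic energy between the minima at the two ends of the path at B3LYP-D3(BJ)/def2-SVP in the gas phase. Beside it stands a 39.3 kcal/mol reaction energy in electronic energy between the minima at the two ends of the path at B3LYP/def2-SVP//B3LYP-D3(BJ)/def2-SVP in the gas phase. The list closes with a 36.2 kcal/mol reaction energy in electronic energy between the minima at the two ends of the path at ωB97M-V/def2-TZVP//B3LYP-D3(BJ)/def2-SVP in the gas phase.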